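Take the drawn structure from its chloromethyl end: `O=S(=O)(CCl)[N:3]1[CH2:1][CH2:4][CH:5]([C:6](O)(c2ccccc2)c2ccccc2)[CH2:2][CH2:7]1`. The chlorine sits on a methylene carbon, and that carbon is bonded to a sulfonyl sulfur bearing its pair of oxygens. The sulfur is in turn bonded to N3, the nitrogen of a piperidine ring. From N3 the ring runs through C1 and C4 on one arm and through C7 and C2 on the other, and the arms meet at C5. C5 carries C6, a carbon bearing a hydroxyl group and a pair of phenyl rings. The step is a piperidine ring moving out of its chair. The moving part is the whole ring, C7-C2-C5-C4-C1-N3, with the sulfonyl group on N3 at one end and the diphenyl carbinol on C5 at the other. Geometries and energies are those of OrbMol v2, which is a neural network potential. The drawing leaves several matters open. Which way does C6 stand on C5 at the start, and what shape lies at the far end of the step? Does N3 stay pyramidal along the path, and how deep does the ring pucker? What does the passage cost? The chair is the one in which C6 on C5 is equatorial. From the chair the ring moves to a twist-boat. The potential was fitted to ωB97M-V/def2-TZVPD. The angle sum at N3 goes from about 355° in the chair to 359° at the transition state and to about 360° in the twist-boat. The ring's puckering amplitude goes from 0.58 Å in the chair to 0.62 Å at the transition state and to 0.76 Å in the twist-boat. Barriers count from the first minimum, in gas-phase electronic energy, unless said otherwise. The step out of the chair carries a 7.4 kcal/mol barrier in electronic energy. The path was traced from a single initial conformer. The second minimum sits 4.2 kcal/mol above the first in electronic energy. That leaves a barrier of 3.2 kcal/mol in electronic energy for the way back. The thermal correction gives a free energy barrier of 7.8 kcal/mol at 298 K (low modes after Grimme), and in free energy at 298 K, the end minus the start is 4.5 kcal/mol. Other ways out of this chair, and the other chair, were not computed.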